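`CC(C)/[CH:8]=[S+:7]/[O-:6].c1ccc([C:5]#[CH:2])nc1>>CC(C)[C@H:8]1[S:7][O:6][C:5](c2ccccn2)=[CH:2]1`

`CC(C)/[CH:8]=[S+:7]/[O-:6].Fc1ccccc1[C:5]#[CH:2]>>CC(C)[C@H:8]1[S:7][O:6][C:5](c2ccccc2F)=[CH:2]1`

Taken from left to right as drawn, the one reaction is a 1,3-dipolar cycloaddition of a sulfine (a thiocarbonyl oxide) to an alkyne and so is the other.

Single change between the two drawings: the group on C5. The 2-pyridyl member has a pyridine ring there, bonded through the ring carbon beside the ring nitrogen; the 2-fluorophenyl member has a benzene ring there, with fluorine on a ring carbon beside the one bonded to C5. Left-hand side of each: two separate molecules. One is the sulfine, a chain of C8, S7 and O6 with an isopropyl group and a hydrogen on C8, a double bond C8-S7, formal plus on S7 and formal minus on O6. The other is the terminal alkyne, with the triple bond C2-C5, a hydrogen on C2 and the varied group on C5. Right-hand side of each: one neutral molecule, a ring of five atoms running C8, S7, O6, C5, C2 and back to C8. Two bonds are new there: C8-C2 and O6-C5 form. C8-S7 drops to a single bond, C2-C5 is a double bond on the right, and no link between labelled atoms is gone altogether. The varied group sits directly on C5 on both sides, so it stands on an atom whose bonds change. The ring nitrogen has one atom between it and C5, the fluorine two.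

At neither level is a structure relaxed again: reactants and products stand as optimised at B3LYP-D3(BJ)/def2-SVP; neither the kind of energy nor the medium changes: each number is an electronic reaction energy in the gas phase; a difference of 1.0 kcal/mol or less is too close to call; above that, the lower reaction energy is the more negative or less positive one; for both members the reaction energy is taken between the separate, relaxed molecules of the two sides, right-hand side less left-hand side. The 2-pyridyl member has a reaction energy of -70.8 kcal/mol at B3LYP-D3(BJ)/def2-SVP, the 2-fluorophenyl member one of -68.0 kcal/mol; the difference comes to 2.8 kcal/mol, and the lower value belongs to the 2-pyridyl member. For the reaction energy at B3LYP-D3(BJ)/def2-TZVP the calculation returns -50.4 kcal/mol for the 2-pyridyl member and -47.7 kcal/mol for the 2-fluorophenyl member, so that the 2-pyridyl member lies 2.7 kcal/mol lower. The difference, the 2-fluorophenyl member's reaction energy less the 2-pyridyl member's, is itself a reaction energy: that of a formal exchange, the 2-fluorophenyl member's reaction run forwards and the 2-pyridyl member's run backwards. As the level changes, the 2-pyridyl member's reaction energy shifts by +20.4 kcal/mol, the 2-fluorophenyl member's by +20.3 kcal/mol; that takes the difference from +2.8 kcal/mol to +2.7 kcal/mol: a change of 0.1 kcal/mol. From 461 reactions of this class 566 pairs were formed and counted: by size, reaction energies shift by 18.9 kcal/mol in the median and differences change by 0.6 kcal/mol; eight in ten differences change by no more than 1.3 kcal/mol; a lower member can be named at B3LYP-D3(BJ)/def2-SVP in 435 pairs: at B3LYP-D3(BJ)/def2-TZVP the same member is lower in 389, the other in none, and the call is too close in 46; this pair is part of that count. Looking ahead to the next pair of this class, the difference at B3LYP-D3(BJ)/def2-TZVP can be put equal to the one at B3LYP-D3(BJ)/def2-SVP, a rule that is off by 1.3 kcal/mol or less eight times out of ten; in 389 of the 435 ranked pairs the lower member stays the same; one reaction energy alone shifts by 18.9 kcal/mol in the median, at least double the 0.6 kcal/mol of a difference; the 1.3 kcal/mol reflects how the differences scatter, not how accurate either level is. For this pair the rule is off by 0.1 kcal/mol, a miss within the 1.3 kcal/mol that covers eight pairs in ten; at B3LYP-D3(BJ)/def2-SVP as at B3LYP-D3(BJ)/def2-TZVP, the lower reaction energy belongs to the 2-pyridyl member.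

How often such an estimate holds was counted on some computed cases of the class; for further cases it may hold less often.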